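What did the forecaster have in front of it? The two drawn structures, the list of bonds that change, the method and the medium. No energy, no length, no bond order. I start from the same place.

The reactant is `[H]/N=[C:1](/N)[C:3](=C)/[N:8]=[N:5]/C`. The product is `[H]/N=[C:1](/N)[N:5](C)[N:8]=[C:3]=C`. I read the atoms. C1 is the amidine carbon, with an imine nitrogen and an amino group on it. C3 is the vinylic carbon next to it, and it carries the azo chain through N8. N5 is the other azo nitrogen, and it bears the methyl group. C1-C3 breaks. C1-N5 forms. So C1 moves from one end of the chain C3, N8, N5 to the other end. I commit to that reading and go on.

Now the forecast. The forecaster pictured a ring of four atoms in which the carbon-carbon bond would stretch while the new bond to nitrogen would be partly made. The forecaster reasoned that a migration through four centres should be poorly matched in orbital terms. It thought that the lone pair on N5 and the polarity of the amidine carbon would soften this somewhat. The forecaster judged that giving up a sigma bond to a vinylic carbon and making a cumulated product should still cost a good deal, so it expected a barrier of the kind that thermally difficult shifts would have. The forecaster assumed that making and breaking would run concurrently and that the two ends of the path should lie roughly level in energy, so it expected a central transition state. The migrating carbon should then stand roughly equidistant from its two partners, with both bonds still long.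

On to the calculation, geometry before energy. At the saddle point the reacting atoms form a ring of four atoms, and there is a single imaginary frequency of 501i cm-1. I take the new bond and find C1-N5 at 1.57 Å at the transition state. On this distance, the forecast of 2.00 Å for C1-N5 is 0.43 Å longer than the calculated value. Next the old bond, for which the optimised structure has C1-C3 at 1.95 Å. The forecast of 2.10 Å for C1-C3 is 0.15 Å longer than the calculated value and counts as a hit. Against the guess that it would stand roughly equidistant from its two partners, C1 lies nearer to N5 than to C3.

Now the height. A convention is needed here: barriers are counted from the minimum at the reactant end of the path; unless something else is named they are given in electronic energy, in the gas phase, at ωB97M-V/def2-TZVP//B3LYP-D3(BJ)/def2-SVP. The climb comes out as a barrier of 68.2 kcal/mol in electronic energy above the minimum at the reactant end of the path at ωB97M-V/def2-TZVP//B3LYP-D3(BJ)/def2-SVP in the gas phase. Against that number, the blind forecast of 40.0 kcal/mol for the barrier in electronic energy above the minimum at the reactant end of the path at ωB97M-V/def2-TZVP//B3LYP-D3(BJ)/def2-SVP in the gas phase lies 28.2 kcal/mol under the calculated value.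

One question is left: where on the path does the saddle point sit? A word on the measures: bond orders are Wiberg bond orders in the IAO basis and charges are IAO charges, at B3LYP-D3(BJ)/def2-SVP. For the new bond, C1-N5 has made 70% of its change in bond order at the transition state. For the old one, C1-C3 has made 49% of its change in bond order. Over both, the two forming and breaking bonds have made 60% of their change in bond order on average. As to the place of the saddle point, the blind forecast that the transition state would be central holds: the saddle point is central.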